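`CO[c:1]1[cH:9][cH:3]o[cH:4]1.NC(=O)[CH:8]=[CH2:7]>>CO[C:1]1=[CH:9][C@@H:3]2O[C@H:4]1[C@@H:8](C(N)=O)[CH2:7]2`

`CO[c:1]1[cH:9][cH:3]o[cH:4]1.O=C[CH:8]=[CH2:7]>>CO[C:1]1=[CH:9][C@@H:3]2O[C@H:4]1[C@@H:8](C=O)[CH2:7]2`

As drawn, from left to right, either reaction is a Diels-Alder reaction.

The single change between the two structures is the group on C8: a carbamoyl group in the carbamoyl member, a formyl group in the formyl member. C8 gains a new bond, and the group sits directly on this reacting atom. Both members share one diene, a furan with a methoxy group on C1, whose ring runs from C1 through C9, C3 and the ring oxygen to C4. C3 and C4, the two ends of the diene, are each bonded to the ring oxygen. The dienophile is acrylamide in the carbamoyl member and acrolein in the formyl member; each has the double bond C7-C8, with C7 as a methylene end. Two bonds form, C3-C7 and C4-C8, and none breaks. C7-C8 drops to a single bond, C3-C9 drops to a single bond, C1-C4 drops to a single bond, and C9-C1 rises to a double bond. Each product has a six-membered carbon ring of C1, C9, C3, C7, C8 and C4, bridged between C3 and C4 by the oxygen of the furan. The methoxy group remains on C1, and the carbamoyl or formyl group remains on C8.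

No structure is optimised anew for either level: the geometries are those of B3LYP-D3(BJ)/def2-SVP; for either member a barrier is the height above the separated molecules; at 1.0 kcal/mol or less a gap counts as too close to call; the kind of energy and the medium stay the same throughout: electronic energy, in the gas phase. The members are compared by their exo transition states, and the endo ones are left out. The carbamoyl member's barrier stands at 15.0 kcal/mol and the formyl member's at 13.7 kcal/mol at B3LYP-D3(BJ)/def2-SVP; the formyl member's is the lower by 1.3 kcal/mol. For the carbamoyl member the barrier at ωB97M-V/def2-TZVP is 18.3 kcal/mol, for the formyl member it is 18.1 kcal/mol; with 0.2 kcal/mol between the two, the barriers are too close to call. Going from B3LYP-D3(BJ)/def2-SVP to ωB97M-V/def2-TZVP, the barrier of the carbamoyl member moves by +3.3 kcal/mol, that of the formyl member by +4.4 kcal/mol; with its sign, as the formyl member's barrier less the carbamoyl member's, the gap reads -1.3 kcal/mol and then -0.2 kcal/mol: a move of 1.1 kcal/mol. For the 3,504 pairs counted in this class, which 3,747 reactions make up, a gap moves by 0.4 kcal/mol in the median where a barrier moves by 6.8 kcal/mol (sizes alone), and by 0.8 kcal/mol or less in eight pairs of ten; where the gap is called at B3LYP-D3(BJ)/def2-SVP, in 2,050 pairs, the order holds at ωB97M-V/def2-TZVP in 1,708, turns in 3 and is too close to call in 339; this pair is among those counted. For a further pair of this class, the gap at B3LYP-D3(BJ)/def2-SVP carries over to ωB97M-V/def2-TZVP as it is, within 0.8 kcal/mol in eight cases of ten; a single barrier is another matter: its median move, 6.8 kcal/mol, is at least twice the gap's, 0.4 kcal/mol; these numbers leave aside how near either level comes to the truth. For this pair the gap's move is 1.1 kcal/mol: beyond the 0.8 kcal/mol that covers eight cases of ten; the formyl member has the lower barrier at B3LYP-D3(BJ)/def2-SVP; at ωB97M-V/def2-TZVP the two are too close to call.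

How often such an estimate holds was counted on some computed cases of the class; for further cases it may hold less often.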